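`CC(C)[C:2]#[N+:5][O-:1].COC[C:6]#[CH:9]>>COC[c:6]1[c:2](C(C)C)[n:5][o:1][cH:9]1`

`C[C:2]#[N+:5][O-:1].COC[C:6]#[CH:9]>>COC[c:6]1[c:2](C)[n:5][o:1][cH:9]1`

One class holds both reactions shown: taken from left to right as drawn, either one is a 1,3-dipolar cycloaddition of a nitrile oxide to an alkyne.

The isopropyl member carries an isopropyl group on C2 and the methyl member carries a methyl group on C2; that is the single change between the two reactions. The left-hand side of each reaction holds two molecules. One is the nitrile oxide, in which C2 is triply bonded to N5, N5 bears a positive formal charge, and O1, bonded to N5, bears a negative one. The other is an alkyne, with C6 triply bonded to C9, a methoxymethyl group on C6 and a hydrogen on C9. The right-hand side of each reaction holds one molecule, with a five-membered ring running through C2, N5, O1, C9 and C6. Two bonds are new on the right-hand side: C2-C6 and O1-C9. The triple bonds C2-N5 and C6-C9 are gone, and each of these atom pairs remains joined within the ring. The formal charges on N5 and O1 are gone as well. The changed group sits directly on C2 on both sides of each reaction: on the left-hand side on the carbon of the nitrile oxide, and on the right-hand side on a ring carbon, where C2 has N5 and C6 as its neighbours in the ring. C2 is itself an atom whose bonds change.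

Reaction energies are ranked with their signs, the more negative being the lower, and not ranked at 1.0 kcal/mol or less apart; the level B3LYP-D3(BJ)/def2-SVP and electronic energy are common to the four reaction energies; in the solvent model no structure is relaxed again: reactants and products stand as optimised in the gas phase; a reaction energy is, for both members, the difference between the separate, relaxed molecules of the two sides, left-hand side subtracted from right-hand side.

The isopropyl member has a reaction energy of -83.3 kcal/mol in the gas phase, the methyl member one of -82.2 kcal/mol, so that the isopropyl member lies 1.1 kcal/mol lower.

In a conductor-like polarizable continuum model of acetonitrile the reaction energy of the isopropyl member is -80.7 kcal/mol and that of the methyl member -79.5 kcal/mol; the two differ by 1.2 kcal/mol, with the isopropyl member the lower.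

The difference, the methyl member's reaction energy less the isopropyl member's, is what a formal exchange would cost or give: the methyl member's reaction forwards together with the isopropyl member's backwards.

The isopropyl member's reaction energy shifts by +2.6 kcal/mol between the gas phase and the conductor-like model of acetonitrile; the methyl member's shifts by +2.7 kcal/mol; the difference was +1.1 kcal/mol and becomes +1.2 kcal/mol: a change of 0.1 kcal/mol.

The count for this class covers 101 pairs built from 82 reactions: 0.4 kcal/mol is the median size of a difference's change, 2.1 kcal/mol that of a reaction energy's shift; in eight pairs out of ten the change is 0.9 kcal/mol or less; ranking is possible in the gas phase for 61 pairs: in the conductor-like model of acetonitrile the ranking comes out the same in 55, opposite in none, too close to call in 6; this pair was itself counted.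

For one more pair from the class, the difference in the gas phase serves as the estimate in the conductor-like model of acetonitrile, to within 0.9 kcal/mol eight times out of ten; the lower member stays the lower in 55 of 61 pairs that can be ranked; for a single reaction energy the median shift is 2.1 kcal/mol, two times the difference's 0.4 kcal/mol or more; what is measured is the change of medium, not the error of the continuum model.

This pair: a change of 0.1 kcal/mol in the difference, within the 0.9 kcal/mol that covers eight pairs in ten; the ranking is the same both times: the isopropyl member lies lower in the gas phase and in the conductor-like model of acetonitrile.

How often such an estimate holds was counted on some computed cases of the class; for further cases it may hold less often.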